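`C=C/[CH:1]=[CH:8]\[CH:4]=[CH:7]/[CH2:5]C(F)(F)F>>C=C[CH2:1]/[CH:8]=[CH:4]\[CH:7]=[CH:5]\C(F)(F)F`

`C=C/[CH:1]=[CH:8]\[CH:4]=[CH:7]/[CH2:5]c1ccc([N+](=O)[O-])cc1>>C=C[CH2:1]/[CH:8]=[CH:4]\[CH:7]=[CH:5]\c1ccc([N+](=O)[O-])cc1`

The two reactions drawn here belong to one class: read from left to right, each is a [1,5]-sigmatropic hydrogen shift.

The single change between the two structures is the group on C5: a trifluoromethyl group in the trifluoromethyl member, and in the 4-nitrophenyl member a 4-nitrophenyl group, meaning a benzene ring joined to C5 through one ring carbon, with a nitro group on the ring carbon opposite. Each reactant is an open chain of seven carbons with three conjugated double bonds: a vinyl end, then C1 double-bonded to C8, C8 singly bonded to C4, C4 double-bonded to C7, and C7 singly bonded to C5. C5 is a saturated carbon carrying two hydrogens, one of them named H5, plus the changed group. Five chain atoms carry the shift: C5, C7, C4, C8, C1. Bond changes, the same in both reactions: H5-C1 forms and H5-C5 breaks. C5-C7 rises to a double bond, C4-C8 rises to a double bond, C7-C4 drops to a single bond and C8-C1 drops to a single bond. Note the position: the changed group sits directly on C5, an atom that loses its bond to H5. Each product has the vinyl end on C1, now a saturated carbon with two hydrogens, and a conjugated diene running C8, C4, C7, C5, with the changed group at the C5 end.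

Electronic energy and the gas phase apply to every barrier here; at 1.0 kcal/mol or less a gap counts as too close to call; the zero of both barriers is the reactant at its lowest located minimum; no structure is optimised anew for either level: the geometries are those of B3LYP-D3(BJ)/def2-SVP.

The barriers at B3LYP/def2-SVP are 43.4 kcal/mol for the trifluoromethyl member and 38.5 kcal/mol for the 4-nitrophenyl member, a gap of 4.9 kcal/mol with the 4-nitrophenyl member as the lower.

For the trifluoromethyl member the barrier at B3LYP-D3(BJ)/def2-SVP is 40.3 kcal/mol, for the 4-nitrophenyl member it is 35.7 kcal/mol; between the two lies a gap of 4.6 kcal/mol, the 4-nitrophenyl member being the lower.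

The change from B3LYP/def2-SVP to B3LYP-D3(BJ)/def2-SVP moves the trifluoromethyl member's barrier by -3.1 kcal/mol and the 4-nitrophenyl member's by -2.8 kcal/mol; with its sign, as the 4-nitrophenyl member's barrier less the trifluoromethyl member's, the gap reads -4.9 kcal/mol and then -4.6 kcal/mol: a move of 0.3 kcal/mol.

Among 155 counted pairs that 114 reactions of the class form, the same change of level moves a barrier by 1.9 kcal/mol in the median and a pair's gap by 0.4 kcal/mol, sizes without sign; eight of ten gaps move by 0.8 kcal/mol or less; 63 of the pairs have a gap that is called at B3LYP/def2-SVP: at B3LYP-D3(BJ)/def2-SVP the order is kept in 54 of these, turned round in none and too close to call in 9; this pair is among those counted.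

If a further pair of this class is in question, take the gap at B3LYP/def2-SVP as the estimate of the gap at B3LYP-D3(BJ)/def2-SVP, usually to within 0.8 kcal/mol; a barrier by itself moves by 1.9 kcal/mol in the median, at least twice as far as a gap (0.4 kcal/mol); what is counted is what the change of level does to a pair's gap, not the error of either level.

With 0.3 kcal/mol, the move of this pair's gap lies within the allowance of 0.8 kcal/mol; and the order stands: the lower barrier is the 4-nitrophenyl member's at B3LYP/def2-SVP and at B3LYP-D3(BJ)/def2-SVP.

How often such an estimate holds was counted on some computed cases of the class; for further cases it may hold less often.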